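`COC/[N:5]=[CH:3]/[N-:1][N+:4]#[C:9]C`

N5 carries a methoxymethyl group and is double-bonded to C3, a carbon with one hydrogen. C3 is joined to N1, which bears the negative charge as drawn, and N1 is joined to N4, which bears the positive charge. N4 is triple-bonded to C9, and C9 carries a methyl group. So the chain runs N5, C3, N1, N4, C9, with a methoxymethyl group at one end and a methyl group at the other.

The step as drawn is `COC/[N:5]=[CH:3]/[N-:1][N+:4]#[C:9]C>>COC[n:5]1[c:9](C)[n:4][n:1][cH:3]1`.

As drawn, from left to right, this step is a ring closure of an N-imidoyl nitrile imine to a 4H-1,2,4-triazole.

On the right-hand side, N5, C9, N4, N1 and C3 make up a ring of five atoms. The methoxymethyl group is still on N5 and the methyl group is still on C9. The new bond is C9-N5, between the two ends of the chain.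

Three plain questions are open. How high is the barrier on the way to that ring? What does the reaction energy come to? And how far do those numbers differ from one level of theory to the next?

The saddle point and the minima on both sides were optimised at B3LYP-D3(BJ)/def2-SVP in the gas phase, and every other level here is a single point on those geometries. What follows is electronic energy at B3LYP-D3(BJ)/def2-SVP in the gas phase wherever nothing else is named, with each barrier counted from the reactant at its lowest located minimum. For closing C9-N5, the calculation finds a barrier of 6.4 kcal/mol in electronic energy above the reactant at its lowest located minimum at B3LYP-D3(BJ)/def2-SVP in the gas phase. The step overall comes to a -54.6 kcal/mol reaction energy in electronic energy between the separate, relaxed molecules of the two sides at B3LYP-D3(BJ)/def2-SVP in the gas phase.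

Now the basis set changes and the functional stays, which brings in B3LYP-D3(BJ)/def2-TZVP. This single point has a barrier of 6.4 kcal/mol in electronic energy above the reactant at its lowest located minimum at B3LYP-D3(BJ)/def2-TZVP//B3LYP-D3(BJ)/def2-SVP in the gas phase. Beside it stands a -52.8 kcal/mol reaction energy in electronic energy between the separate, relaxed molecules of the two sides at B3LYP-D3(BJ)/def2-TZVP//B3LYP-D3(BJ)/def2-SVP in the gas phase. Set against B3LYP-D3(BJ)/def2-SVP, B3LYP-D3(BJ)/def2-TZVP//B3LYP-D3(BJ)/def2-SVP moves the barrier, counted from the reactant at its lowest located minimum, by 0.0 kcal/mol, which counts as about the same, both in electronic energy in the gas phase.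

The next single point returns to the first basis set and leaves out the dispersion correction. Here the calculation has a barrier of 8.0 kcal/mol in electronic energy above the reactant at its lowest located minimum at B3LYP/def2-SVP//B3LYP-D3(BJ)/def2-SVP in the gas phase. The step overall comes to a -51.6 kcal/mol reaction energy in electronic energy between the separate, relaxed molecules of the two sides at B3LYP/def2-SVP//B3LYP-D3(BJ)/def2-SVP in the gas phase. Set against B3LYP-D3(BJ)/def2-SVP, B3LYP/def2-SVP//B3LYP-D3(BJ)/def2-SVP raises the barrier, counted from the reactant at its lowest located minimum, by 1.6 kcal/mol, both in electronic energy in the gas phase.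

The last single point uses another functional, on the basis set of the second level. It yields a barrier of 7.4 kcal/mol in electronic energy above the reactant at its lowest located minimum at M06-2X/def2-TZVP//B3LYP-D3(BJ)/def2-SVP in the gas phase. Beside it stands a -57.9 kcal/mol reaction energy in electronic energy between the separate, relaxed molecules of the two sides at M06-2X/def2-TZVP//B3LYP-D3(BJ)/def2-SVP in the gas phase. Set against B3LYP-D3(BJ)/def2-SVP, M06-2X/def2-TZVP//B3LYP-D3(BJ)/def2-SVP moves the barrier, counted from the reactant at its lowest located minimum, by 1.0 kcal/mol, which counts as about the same, both in electronic energy in the gas phase.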